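Across `C[C:7]1=[CH:1][C@@H:5](c2ccncc2)[O:8]1>>C[C:7](/[CH:1]=[CH:5]/c1ccncc1)=[O:8]`, O8-C5 breaks, O8-C7 rises to a double bond, C1-C5 rises to a double bond and C7-C1 drops to a single bond. The reactant holds a four-membered ring of one oxygen and three carbons. A methyl group sits on C7 and a hydrogen on C1, while C5 bears a hydrogen and a pyridine ring, attached through the carbon opposite its nitrogen. C5 is the stereocentre of the reactant; in the product it is a doubly bonded carbon, and the C1-C5 double bond is drawn trans. As drawn, from left to right, this step is a four-electron ring opening of a 2H-oxete. Of the four bonds on the list, O8-C5 alone is cut; the other three link the same atoms on both sides of the arrow.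

How long is the breaking bond at the saddle point? The path runs from an O8-C5 distance of 1.47 Å at the reactant end of the path to an O8-C5 distance of 1.97 Å at the transition state. The charges are IAO charges and the bond orders are of Wiberg's kind, in the IAO basis, at B3LYP-D3(BJ)/def2-SVP. How far has each of the four bonds moved by then? O8-C5 stands at 47% of its change in bond order at the transition state, with an O8-C5 bond order of 0.51. The other three bonds stand at an O8-C7 bond order of 1.33, a C1-C5 bond order of 1.21 and a C7-C1 bond order of 1.49. Where does this point lie between reactant and product? The saddle point is central, and along the path the bonds change in one stage.

Which end of the breaking bond takes up electrons? The calculation places a charge of -0.39 e on O8 at the reactant end of the path and a charge of -0.44 e on O8 at the transition state. At the other end of the bond stand a charge of 0.11 e on C5 at the reactant end of the path and a charge of 0.08 e on C5 at the transition state.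

How high is the climb to this point, and where does the step end? Unless something else is named, an energy here is an electronic energy at ωB97M-V/def2-TZVP on geometries from B3LYP-D3(BJ)/def2-SVP in the gas phase, and a barrier is counted from the minimum at the reactant end of the path. The calculation gives a 23.8 kcal/mol barrier in electronic energy above the minimum at the reactant end of the path at ωB97M-V/def2-TZVP//B3LYP-D3(BJ)/def2-SVP in the gas phase. Does a surrounding medium move that height? Going from the gas phase to the SMD (solvation model based on density) continuum model of acetonitrile at B3LYP-D3(BJ)/def2-SVP, in electronic energy, moves the barrier, counted from the reactant at its lowest located minimum, by 0.6 kcal/mol, which counts as about the same. The step ends with a -25.9 kcal/mol reaction energy in electronic energy between the minima at the two ends of the path at ωB97M-V/def2-TZVP//B3LYP-D3(BJ)/def2-SVP in the gas phase.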